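Question: how high is the barrier when the two molecules of `C[CH:1]=[C:7]=O.C1CC([CH:4]=[O:8])C1>>C[C@@H:1]1[C:7](=O)[O:8][C@@H:4]1C1CCC1` combine, and what does the transition state look like?

What the forecaster could see were the structures, the bonds that change, the level, the medium and the question asked; what it could not see was any number of the calculation. The structures settle the bookkeeping. Partner A is `C[CH:1]=[C:7]=O`, which bears C1 and C7, and partner B is `[O:8]=[CH:4]C1CCC1`, which bears C4 and O8. In partner A, C1 is doubly bonded to C7, and C7 is doubly bonded to its oxygen. In partner B, C4 is doubly bonded to O8. The bonds C1-C4 and C7-O8 form. C1-C7 drops to a single bond, and C4-O8 drops to a single bond. The product is a lactone whose ring has four atoms. In that product C1, C7, O8 and C4 stand in sequence around the ring, the methyl group stays on C1, the cyclobutyl group stays on C4, and C7 keeps its oxygen as a carbonyl group outside the ring.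

The forecaster reasoned that C7 would be strongly electrophilic. It expected the lone pair of O8 to make the attack on C7. It expected C7-O8 to be fairly close at the transition state, and it expected C1-C4 to remain long. The forecaster reasoned that the step would have no catalyst and no solvent to help it, and that the loss of translational and rotational freedom should add an entropy cost to the free-energy barrier. The forecaster concluded that the transition state would be central, averaged over the two forming bonds and the rehybridization of partner A.

What, then, does the calculation give? It locates a saddle point with a single imaginary frequency of 443i cm-1. Along the path the bonds change in one stage. Of the stretching of the two forming bonds in the imaginary mode, C7-O8 makes up 76%.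

How long are the two contacts? Take the carbon-carbon contact: the saddle point has C1-C4 measuring 2.36 Å at the transition state, and the forecast of 2.25 Å for C1-C4 is 0.11 Å shorter than the calculated value and counts as a hit. The optimised structure also has C7-O8 measuring 1.75 Å, and the forecast of 1.80 Å for C7-O8 is 0.05 Å longer than the calculated value and counts as a hit. The ring closes with C1-C4 measuring 1.55 Å at the product end of the path and C7-O8 measuring 1.37 Å.

The next measure is the bond order, and here the bond orders are of Wiberg's kind, in the IAO basis and the charges are IAO charges, at B3LYP-D3(BJ)/def2-SVP. The two forming bonds show a C1-C4 bond order of 0.29 at the transition state and a C7-O8 bond order of 0.46. The remaining two bonds carry a C1-C7 bond order of 1.39 and a C4-O8 bond order of 1.40. In terms of progress, C1-C4 has covered 29% of the way to its product bond order, and C7-O8 has covered 43% of the way to its product bond order. The two forming bonds have made 36% of their change in bond order on average. As to the position of the saddle point on the path, the blind forecast that the transition state would be central does not hold: this is an early transition state.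

How much charge passes between the partners at this point? Partner A has taken up 0.03 e of charge at the transition state, and partner B has given up 0.03 e of charge at the transition state.

Turning to energies, the level is ωB97M-V/def2-TZVP//B3LYP-D3(BJ)/def2-SVP in the gas phase and the energies are given in free energy (harmonic, 1 M), unless something else is named; a barrier is counted from the separated molecules. What do the separate partners offer each other in their frontier orbitals? Partner A has the HOMO of partner A at -6.2 eV at B3LYP-D3(BJ)/def2-SVP and the LUMO of partner A at -1.0 eV at B3LYP-D3(BJ)/def2-SVP. Partner B has the HOMO of partner B at -6.9 eV at B3LYP-D3(BJ)/def2-SVP and the LUMO of partner B at -0.8 eV at B3LYP-D3(BJ)/def2-SVP. Across the pair, the gap from the HOMO of partner B to the LUMO of partner A at B3LYP-D3(BJ)/def2-SVP, 5.9 eV, is larger than the gap from the HOMO of partner A to the LUMO of partner B at B3LYP-D3(BJ)/def2-SVP, 5.4 eV.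

The electronic climb can be split into what each partner pays to change shape and what passes between the two once they have changed it. How does the cost divide? Between the partners, the electronic distortion energy of partner A at B3LYP-D3(BJ)/def2-SVP in the gas phase, 21.3 kcal/mol, is larger than that of partner B, 6.0 kcal/mol. The 21.3 kcal/mol of electronic energy to distort partner A, the 6.0 kcal/mol of electronic energy to distort partner B and the electronic interaction energy of -8.7 kcal/mol between them add up to the barrier of 18.6 kcal/mol in electronic energy above the separated molecules at B3LYP-D3(BJ)/def2-SVP in the gas phase.

The whole step has a reaction energy in free energy (harmonic, 1 M) between the separate, relaxed molecules of the two sides at ωB97M-V/def2-TZVP//B3LYP-D3(BJ)/def2-SVP in the gas phase that comes to -18.2 kcal/mol.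

Last comes the height of the barrier in free energy, the quantity the question began with, and five combinations of functional and basis set bear on it. Keeping the structures of the saddle point and of the minima on both sides as B3LYP-D3(BJ)/def2-SVP gave them, the barrier in free energy (harmonic, 1 M) above the separated molecules in the gas phase is 30.6 kcal/mol at B3LYP-D3(BJ)/def2-SVP, 34.9 kcal/mol at B3LYP/6-31G(d), 35.7 kcal/mol at M06-2X/def2-TZVP, 36.7 kcal/mol at ωB97X-D/6-311+G(d,p) and 34.6 kcal/mol at ωB97M-V/def2-TZVP. The blind forecast of 34.0 kcal/mol for the barrier in free energy (harmonic, 1 M) above the separated molecules at ωB97M-V/def2-TZVP//B3LYP-D3(BJ)/def2-SVP in the gas phase lies 0.6 kcal/mol under the calculated value and counts as a hit.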